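The question is what barrier each of the two orientations open to `C=[N+]([O-])c1ccccc1` and `C#CCC#N` has, and what the two transition states look like.

In the labelled nitrone `c1ccc([N+:8](=[CH2:1])[O-:6])cc1`, C1 is a bare methylene end. It is double-bonded to N8, which carries the phenyl group and the formal positive charge, and O6 on the same nitrogen carries the formal negative charge. In the labelled alkyne `N#CC[C:2]#[CH:7]`, C7 is the terminal carbon with its one hydrogen, and C2 is the internal carbon that bears the cyanomethyl group. The nitrone therefore offers two reacting ends, C1 and O6, and the triple bond offers two carbons, so two new bonds form on each path and they can pair up in two ways.

One orientation joins C1 to C2 and O6 to C7, and it goes by the name of the substituted carbon at carbon path: `c1ccc([N+:8](=[CH2:1])[O-:6])cc1.N#CC[C:2]#[CH:7]>>N#CC[C:2]1=[CH:7][O:6][N:8](c2ccccc2)[CH2:1]1`. Here C1-C2 and O6-C7 form, and the cyanomethyl group ends on the ring carbon bonded to C1. The other orientation joins C1 to C7 and O6 to C2, and it goes by the name of the substituted carbon at oxygen path: `c1ccc([N+:8](=[CH2:1])[O-:6])cc1.N#CC[C:2]#[CH:7]>>N#CC[C:2]1=[CH:7][CH2:1][N:8](c2ccccc2)[O:6]1`. Here C1-C7 and O6-C2 form, and the cyanomethyl group ends on the ring carbon bonded to O6. Both products are five-membered rings with N8 bonded to O6. On both paths C1-N8 drops to a single bond, and C2 and C7 stay joined by a double bond in the ring.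

From these structures one would expect two influences on the orientation. The forecaster reasoned that the bond from C1 to the alkyne would be the more encumbered one, next to the phenyl-bearing nitrogen. It reasoned that placing C2 on the oxygen side would keep the cyanomethyl group away from the nitrone framework. The forecaster argued that the nitrone would act as the electron-rich partner toward an alkyne with a mildly withdrawing group. It expected that C1 would bond to the terminal C7, which should carry the larger coefficient in the alkyne's empty orbital, but here it probably mistook C1 for the nucleophilic end, which in a nitrone is the oxygen. On that premise both effects should point the same way, and the forecaster expected that the substituted carbon at oxygen path would have the lower barrier. It reasoned that the methylene beside the triple bond would attenuate the group's effect, and it guessed a figure for the gap between the two barriers.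

Here the level is ωB97M-V/def2-TZVP//B3LYP-D3(BJ)/def2-SVP in the gas phase, energies are told in electronic energy and a barrier is measured from the separated molecules, save where something else is named. As for the order of the two barriers, the blind forecast that the substituted carbon at oxygen path would have the lower barrier holds: the barrier in electronic energy above the separated molecules at ωB97M-V/def2-TZVP//B3LYP-D3(BJ)/def2-SVP in the gas phase on the substituted carbon at carbon path, 9.1 kcal/mol, is higher than that on the substituted carbon at oxygen path, 6.3 kcal/mol. The blind forecast of 2.0 kcal/mol for the gap by which the substituted carbon at oxygen path would lie below the other, both barriers taken in electronic energy above the separated molecules at ωB97M-V/def2-TZVP//B3LYP-D3(BJ)/def2-SVP in the gas phase, came out 0.8 kcal/mol too small, which counts as a hit.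

Next come the two saddle points, in each of which the reacting atoms form a ring of five atoms. Bond orders are Wiberg bond orders in the IAO basis, at B3LYP-D3(BJ)/def2-SVP. The optimised structure of the one orientation has 2.22 Å for C1-C2 and 2.13 Å for O6-C7 at the transition state of the substituted carbon at carbon path. There, C1-C2 has covered 32% of the way to its product bond order, and O6-C7 has covered 27% of the way to its product bond order. The rival saddle point shows 2.20 Å for C1-C7 and 2.17 Å for O6-C2 at the transition state of the substituted carbon at oxygen path. In this structure, C1-C7 has covered 33% of the way to its product bond order, and O6-C2 has covered 25% of the way to its product bond order. The transition state is early in both paths.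

Setting the two barriers side by side, the barrier in electronic energy above the separated molecules at ωB97M-V/def2-TZVP//B3LYP-D3(BJ)/def2-SVP in the gas phase of the substituted carbon at carbon path lies 2.8 kcal/mol above that of the substituted carbon at oxygen path. The substituted carbon at oxygen path is favoured over the substituted carbon at carbon path, of the paths computed. The two products differ as well: the reaction energy in electronic energy between the separate, relaxed molecules of the two sides at ωB97M-V/def2-TZVP//B3LYP-D3(BJ)/def2-SVP in the gas phase on the substituted carbon at carbon path, -55.2 kcal/mol, is higher than that on the substituted carbon at oxygen path, -57.1 kcal/mol. The two barriers can also be read at the geometry's own level, where the barrier in electronic energy above the separated molecules at B3LYP-D3(BJ)/def2-SVP in the gas phase on the substituted carbon at oxygen path, 1.1 kcal/mol, is lower than that on the substituted carbon at carbon path, 3.8 kcal/mol.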